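`FC(F)(F)[C:8]1=[C:7](C(F)(F)F)[C@:1]2(c3ccc(Br)cc3)O[C@H:4]1[CH:5]=[CH:2]2>>FC(F)(F)[c:8]1[c:7](C(F)(F)F)[c:1](-c2ccc(Br)cc2)o[cH:4]1.[CH:2]#[CH:5]`

`COC(=O)C[C@:1]12O[C@H:4]([CH:5]=[CH:2]1)[C:8](C(F)(F)F)=[C:7]2C(F)(F)F>>COC(=O)C[c:1]1o[cH:4][c:8](C(F)(F)F)[c:7]1C(F)(F)F.[CH:2]#[CH:5]`

The two reactions drawn here belong to one class: read from left to right, each is a retro-Diels-Alder loss of an alkyne from a 7-oxanorbornadiene to a furan.

The single change between the two structures is the group on C1. The 4-bromophenyl member carries a benzene ring bonded directly to C1, with bromine opposite the point of attachment; the (methoxycarbonyl)methyl member carries a methylene carbon bonded to C1, and that carbon bears a methoxycarbonyl group. Each reactant is a bicycle with C1 and C4 as bridgeheads. Three bridges link them: a single oxygen atom; C7 and C8, joined by a double bond and each bearing a trifluoromethyl group; and C2 and C5, joined by a double bond and each bearing a hydrogen. In both reactions two bonds break, C1-C2 and C4-C5, and no bond forms between atoms that were apart. The varied group stands directly on C1, an atom that loses a bond; the other bridgehead, C4, bears a hydrogen. In the ring that remains, C1-C7 rises to a double bond, C8-C4 rises to a double bond and C7-C8 drops to a single bond, and the oxygen stays bonded to C1 and C4. C5-C2 rises to a triple bond. The products of each reaction are ethyne, from C2 and C5, and a furan whose ring holds the oxygen, C1, C7, C8 and C4. That furan keeps the trifluoromethyl groups on C7 and C8, the hydrogen on C4 and the member's own group on C1.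

Electronic energy and the level B3LYP-D3(BJ)/def2-SVP apply to every barrier here; a barrier means, for both members, the height above the reactant at its lowest located minimum; which barrier is the lower is said only for gaps over 1.0 kcal/mol; one set of geometries, from the gas phase, serves both media.

For the 4-bromophenyl member the barrier in the gas phase is 33.9 kcal/mol, for the (methoxycarbonyl)methyl member it is 36.2 kcal/mol, a gap of 2.3 kcal/mol with the 4-bromophenyl member as the lower.

In a conductor-like polarizable continuum model of acetonitrile the calculation gives 34.1 kcal/mol for the 4-bromophenyl member and 36.1 kcal/mol for the (methoxycarbonyl)methyl member, a gap of 2.0 kcal/mol with the 4-bromophenyl member as the lower.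

Between the gas phase and the conductor-like model of acetonitrile the two barriers move by +0.2 kcal/mol (the 4-bromophenyl member) and -0.1 kcal/mol (the (methoxycarbonyl)methyl member); taken as the (methoxycarbonyl)methyl member's barrier less the 4-bromophenyl member's, the gap is +2.3 kcal/mol in the gas phase and +2.0 kcal/mol in the conductor-like model of acetonitrile, a move of 0.3 kcal/mol.

Among 202 counted pairs that 157 reactions of the class form, by size, the median move is 0.2 kcal/mol for a barrier and 0.3 kcal/mol for a gap, and eight gaps of ten move by 0.5 kcal/mol or less; the order that is called in the gas phase, in 95 pairs, stands in the conductor-like model of acetonitrile in 90, is turned round in none and is too close to call in 5; this pair is one of those counted.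

For a further pair of this class, the gap in the gas phase carries over to the conductor-like model of acetonitrile as it is, within 0.5 kcal/mol in eight cases of ten; a barrier's own median move, 0.2 kcal/mol, does not exceed a gap's 0.3 kcal/mol; the 0.5 kcal/mol comes from the spread of the gaps' moves and says nothing of the error of the continuum model.

With 0.3 kcal/mol, the move of this pair's gap lies within the allowance of 0.5 kcal/mol; and the order stands: the lower barrier is the 4-bromophenyl member's in the gas phase and in the conductor-like model of acetonitrile.

How often such an estimate holds was counted on some computed cases of the class; for further cases it may hold less often.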